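I start with what is drawn. The diene is `Br[c:6]1[cH:7][cH:2]o[cH:3]1`, a five-membered ring with one oxygen. C2 and C3 flank that oxygen. C6 carries the bromine and is joined to C3 and C7. The other molecule is `[CH2:1]=[CH:5]C(=O)C(F)(F)F`. C1 is its methylene end. C5 carries the ketone group, and the trifluoromethyl group stands on the ketone carbon.

Now the bonds. C2-C1 forms. C3-C5 forms. C7-C6 rises to a double bond. C1-C5, C2-C7 and C3-C6 drop to single bonds. The reacting atoms make a ring of six at the saddle point, and the approach is exo with the enone s-cis. The product is `O=C([C@H]1C[C@@H]2C=C(Br)[C@H]1O2)C(F)(F)F`, with the oxygen as a bridge.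

How high is the climb? The forecaster reasoned that the ring of the diene gives up a stabilisation on reacting, which should make it a poor diene. It thought the bromine, away from the bond-forming ends, would leave the barrier about where a plain ring of this kind has it. The forecaster argued that the trifluoromethyl ketone pulls electrons hard, so the barrier should come down against that of an ordinary alkene. For the reaction energy, the forecaster reasoned that the lost stabilisation and the bridged product would offset part of what the new bonds give.

I fix the convention before any energy: unless something else is named, an energy here is an electronic energy at ωB97M-V/def2-TZVP on geometries from B3LYP-D3(BJ)/def2-SVP in the gas phase, and a barrier is counted from the separated molecules. For this saddle point I then have a barrier of 14.7 kcal/mol in electronic energy above the separated molecules at ωB97M-V/def2-TZVP//B3LYP-D3(BJ)/def2-SVP in the gas phase. The blind forecast of 15.0 kcal/mol for the barrier in electronic energy above the separated molecules at ωB97M-V/def2-TZVP//B3LYP-D3(BJ)/def2-SVP in the gas phase lies 0.3 kcal/mol over the calculated value and counts as a hit. Next, the other side of the step, where the calculation finds a -16.3 kcal/mol reaction energy in electronic energy between the separate, relaxed molecules of the two sides at ωB97M-V/def2-TZVP//B3LYP-D3(BJ)/def2-SVP in the gas phase. On that quantity, the blind forecast of -9.0 kcal/mol for the reaction energy in electronic energy between the separate, relaxed molecules of the two sides at ωB97M-V/def2-TZVP//B3LYP-D3(BJ)/def2-SVP in the gas phase lies 7.3 kcal/mol over the calculated value.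

The same saddle point carries other numbers too. Side by side: with the saddle point and the minima on both sides kept as optimised at B3LYP-D3(BJ)/def2-SVP, the barrier in electronic energy above the separated molecules in the gas phase comes to 9.6 kcal/mol at B3LYP-D3(BJ)/def2-SVP, 8.9 kcal/mol at B3LYP-D3(BJ)/6-31G(d), 14.5 kcal/mol at M06-2X/def2-TZVP, 9.0 kcal/mol at PBE0-D3(BJ)/def2-TZVP and 14.7 kcal/mol at ωB97M-V/def2-TZVP. I go through the shifts one at a time. Set against B3LYP-D3(BJ)/def2-SVP, B3LYP-D3(BJ)/6-31G(d)//B3LYP-D3(BJ)/def2-SVP moves the barrier, counted from the separated molecules, by 0.8 kcal/mol, which counts as about the same, both in electronic energy in the gas phase. Set against B3LYP-D3(BJ)/def2-SVP, PBE0-D3(BJ)/def2-TZVP//B3LYP-D3(BJ)/def2-SVP moves the barrier, counted from the separated molecules, by 0.6 kcal/mol, which counts as about the same, both in electronic energy in the gas phase. Set against B3LYP-D3(BJ)/def2-SVP, M06-2X/def2-TZVP//B3LYP-D3(BJ)/def2-SVP raises the barrier, counted from the separated molecules, by 4.9 kcal/mol, both in electronic energy in the gas phase.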